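`COC(=O)[C:1]1=[C:2](c2cccc(F)c2)[N:8](C)[C:10](=[O:6])[C:3]1=[O:5]>>COC(=O)[C:1](/[C:2](c1cccc(F)c1)=[N:8]/C)=[C:3]=[O:5].[C-:10]#[O+:6]`

`COC(=O)[C:1]1=[C:2](C(F)(F)F)[N:8](C)[C:10](=[O:6])[C:3]1=O>>COC(=O)[C:1](/[C:2](C(F)(F)F)=[N:8]/C)=[C:3]=O.[C-:10]#[O+:6]`

One class holds both reactions shown: taken from left to right as drawn, either one is a loss of carbon monoxide from a pyrrole-2,3-dione to an imidoylketene.

The single change between the two structures is the group on C2: the 3-fluorophenyl member carries a 3-fluorophenyl group there, the trifluoromethyl member a trifluoromethyl group. The left-hand side of each reaction holds one molecule, a five-membered ring of C1, C2, N8, C10 and C3, with a methyl group on N8, a methyl ester on C1, carbonyl groups at C3 and C10, and a double bond between C1 and C2. The right-hand side holds two molecules: the open-chain imidoylketene, which contains C1, C2, C3 and N8, and carbon monoxide, made up of C10 and O6. The drawn bond changes are the same in both members. N8-C10 and C10-C3 are gone, so the ring is open. N8-C2 rises to a double bond, and C2 and N8 form an imine. C3-C1 rises to a double bond, and C3 is the central carbon of the ketene. C1-C2 drops to a single bond. C10-O6, a double bond in the ring, is a triple bond on the right-hand side, with a formal charge on each atom. The changed group sits directly on C2 on both sides, an atom whose bonds change: on the left-hand side on a ring carbon, on the right-hand side on the imine carbon. C2 is bonded to N8, one end of the lost N8-C10 bond.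

Either member's reaction energy is a difference between the separate, relaxed molecules of the two sides: right-hand side less left-hand side; neither the kind of energy nor the medium changes: each number is an electronic reaction energy in the gas phase; lower means further towards the negative; at 1.0 kcal/mol or less apart, two reaction energies are too close to call; reactants and products keep the structures optimised at B3LYP-D3(BJ)/def2-SVP, at whichever level their energy is computed.

The reaction energies at B3LYP/def2-SVP are 35.6 kcal/mol (the 3-fluorophenyl member) and 31.2 kcal/mol (the trifluoromethyl member): a difference of 4.4 kcal/mol, and the trifluoromethyl member lies lower.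

At B3LYP-D3(BJ)/def2-SVP the 3-fluorophenyl member shows a reaction energy of 39.6 kcal/mol, the trifluoromethyl member one of 35.2 kcal/mol; the trifluoromethyl member's reaction energy is the lower of the two, by 4.4 kcal/mol.

Run the trifluoromethyl member's reaction forwards and the 3-fluorophenyl member's backwards, on paper: the energy of that exchange is the trifluoromethyl member's reaction energy less the 3-fluorophenyl member's.

The step from B3LYP/def2-SVP to B3LYP-D3(BJ)/def2-SVP changes the reaction energy of the 3-fluorophenyl member by +4.0 kcal/mol and that of the trifluoromethyl member by +4.0 kcal/mol; the difference is -4.4 kcal/mol both times: unchanged to the tenth.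

From 158 reactions of this class 252 pairs were formed and counted: signs aside, the median is 4.0 kcal/mol for a reaction energy's shift and 0.1 kcal/mol for a difference's change, and 0.3 kcal/mol bounds the change in eight pairs out of ten; of 201 pairs with a lower member at B3LYP/def2-SVP, that member is still the lower at B3LYP-D3(BJ)/def2-SVP in 194, the other one in none, and the call is too close in 7; this pair is one of the pairs counted for the class.

Given a further pair from this class, estimate the difference at B3LYP-D3(BJ)/def2-SVP by the one at B3LYP/def2-SVP; eight times out of ten the two lie within 0.3 kcal/mol; the lower member stays the lower in 194 of 201 pairs that can be ranked; a difference changes by 0.1 kcal/mol in the median, a reaction energy on its own shifts by 4.0 kcal/mol: at least twice as much; whether either level is right in itself, these counts do not say.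

The rule holds exactly here: the difference is the same to the tenth at both settings; at B3LYP/def2-SVP as at B3LYP-D3(BJ)/def2-SVP, the lower reaction energy belongs to the trifluoromethyl member.

How often such an estimate holds was counted on some computed cases of the class; for further cases it may hold less often.

The reaction energies are better taken from ωB97M-V/def2-TZVP, which on the same geometries gives +28.6 kcal/mol for the 3-fluorophenyl member and +24.4 kcal/mol for the trifluoromethyl member.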